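`COC(=O)[c:3]1[cH:7][cH:4]oc(=O)[cH:5]1.C[C:6]#[C:2]C`

Left side first: C3 carries the ester group, C4 is bonded to the ring oxygen, C5 stands next to the ring carbonyl carbon, and C7 lies between C3 and C4 with just a hydrogen on it. C6 and C2 are the two alkyne carbons, each bearing one methyl group. The step as drawn: `COC(=O)[c:3]1[cH:7][cH:4]oc(=O)[cH:5]1.C[C:6]#[C:2]C>>COC(=O)[C:3]1=[CH:7][C@@H:4]2OC(=O)[C@H:5]1[C:6](C)=[C:2]2C`. The step drawn here, read from left to right, is a Diels-Alder reaction of a 2-pyrone with an alkyne.

Two bonds form, C5-C6 and C4-C2. C6-C2 drops to a double bond, C3-C7 rises to a double bond, and C5-C3 and C7-C4 each drop to a single bond.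

What should the climb cost? The forecaster reasoned that the ester group and the lactone carbonyl would leave the ring electron-poor. It expected the ring's weak delocalization to be given up on the way to the transition state. That loss should raise the barrier above that of a simple open-chain diene. The forecaster argued that the methyl groups would push against the ring hydrogens and the ester group. It also expected the linear alkyne to be a poorer partner than an alkene because it must bend.

For the overall balance, the forecaster reasoned that two new sigma bonds replacing two pi bonds should be strongly favourable. It expected the lost delocalization, the bridged bicycle and the methyl groups to trim that gain.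

Now the energies. What follows is electronic energy at ωB97M-V/def2-TZVP on geometries from B3LYP-D3(BJ)/def2-SVP in the gas phase wherever nothing else is named, with each barrier counted from the separated molecules. The calculation gives a barrier of 22.6 kcal/mol in electronic energy above the separated molecules at ωB97M-V/def2-TZVP//B3LYP-D3(BJ)/def2-SVP in the gas phase. The blind forecast of 28.0 kcal/mol for the barrier in electronic energy above the separated molecules at ωB97M-V/def2-TZVP//B3LYP-D3(BJ)/def2-SVP in the gas phase came out 5.4 kcal/mol too high.

Next, the kinds of energy, one at a time. With zero-point energy the figure is a barrier of 23.9 kcal/mol in electronic energy with zero-point energy above the separated molecules at ωB97M-V/def2-TZVP//B3LYP-D3(BJ)/def2-SVP in the gas phase. Enthalpy brings a barrier of 23.1 kcal/mol in enthalpy above the separated molecules at ωB97M-V/def2-TZVP//B3LYP-D3(BJ)/def2-SVP in the gas phase. The harmonic treatment of free energy comes to a barrier of 36.8 kcal/mol in free energy (harmonic, 1 atm) above the separated molecules at ωB97M-V/def2-TZVP//B3LYP-D3(BJ)/def2-SVP in the gas phase.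

The treatment after Grimme gives each vibration an entropy between that of a harmonic oscillator and that of a free rotor, closer to the rotor the softer the vibration, while zero-point energy and enthalpy stay harmonic. Applied here, it gives a barrier of 36.8 kcal/mol in free energy (low modes after Grimme, 1 atm) above the separated molecules at ωB97M-V/def2-TZVP//B3LYP-D3(BJ)/def2-SVP in the gas phase. The other standard state gives a barrier of 34.9 kcal/mol in free energy (low modes after Grimme, 1 M) above the separated molecules at ωB97M-V/def2-TZVP//B3LYP-D3(BJ)/def2-SVP in the gas phase. Its harmonic twin is a barrier of 34.9 kcal/mol in free energy (harmonic, 1 M) above the separated molecules at ωB97M-V/def2-TZVP//B3LYP-D3(BJ)/def2-SVP in the gas phase.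

Everything so far starts from the separated molecules. The other starting point is the complex at the reactant end of the path. From there the climb is a barrier of 27.2 kcal/mol in electronic energy above the complex of the two partners at ωB97M-V/def2-TZVP//B3LYP-D3(BJ)/def2-SVP in the gas phase. The free-energy counterpart is a barrier of 29.6 kcal/mol in free energy (low modes after Grimme, 1 M) above the complex of the two partners at ωB97M-V/def2-TZVP//B3LYP-D3(BJ)/def2-SVP in the gas phase.

How far apart do the two zeros lie? Counted from the complex of the two partners the barrier in electronic energy at B3LYP-D3(BJ)/def2-SVP in the gas phase is 6.4 kcal/mol higher than counted from the separated molecules. The depth of the complex is no sharp number here: in a double-zeta basis close partners borrow each other's basis functions, and that lowers both the complex and the transition state by a few kcal/mol against the separated molecules.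

Now where the step leads. The path ends with a reaction energy in electronic energy between the minima at the two ends of the path at B3LYP-D3(BJ)/def2-SVP in the gas phase that comes to -30.4 kcal/mol. Its counterpart is a reaction energy in electronic energy between the minima at the two ends of the path at ωB97M-V/def2-TZVP//B3LYP-D3(BJ)/def2-SVP in the gas phase that comes to -34.8 kcal/mol. The closing figure is a reaction energy in electronic energy between the separate, relaxed molecules of the two sides at ωB97M-V/def2-TZVP//B3LYP-D3(BJ)/def2-SVP in the gas phase that comes to -39.3 kcal/mol. The blind forecast of -29.0 kcal/mol for the reaction energy in electronic energy between the separate, relaxed molecules of the two sides at ωB97M-V/def2-TZVP//B3LYP-D3(BJ)/def2-SVP in the gas phase came out 10.3 kcal/mol too high.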